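Which bonds have to be made and broken in `O=c1o[cH:2][c:9](C(F)(F)F)[cH:7][cH:8]1.CCOC(=O)[C:4]#[CH:5]>>CCOC(=O)[C:4]1=[CH:5][C@H:8]2C(=O)O[C@@H:2]1[C:9](C(F)(F)F)=[CH:7]2`?

The step drawn here, read from left to right, is a Diels-Alder reaction of a 2-pyrone with an alkyne.

Two bonds form, C8-C5 and C2-C4, and none breaks. The other bonds that change stay in place and alter their order.

What are the two partners? The pyrone is a six-membered ring of five carbons and one oxygen. From the ring oxygen it runs through C2, C9, C7 and C8 to the carbonyl carbon, which closes back onto that oxygen. C2, C7 and C8 each carry one hydrogen, and C9 carries the trifluoromethyl group. The alkyne is terminal: C5 carries one hydrogen, and C4 carries the ethyl ester group through its carbonyl carbon.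

Which ends meet? C2, the carbon next to the ring oxygen, bonds to C4, the end bearing the ester. C8, the carbon next to the ring carbonyl, bonds to C5, the end bearing hydrogen.

What becomes of the bonds between the reacting atoms? Written with localised double bonds, the pyrone has them at C8-C7 and C9-C2, joined by C7-C9. C8-C7 drops to a single bond. C9-C2 drops to a single bond. C7-C9 rises to a double bond. C5-C4 changes from a triple to a double bond.

What is new in the product? A new six-membered ring of carbons closes through C2, C4, C5, C8, C7 and C9. C2 and C8 are now bridgeheads, each bearing one hydrogen, and the ring oxygen and carbonyl carbon remain as the lactone bridge between them.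

On geometries from B3LYP-D3(BJ)/def2-SVP throughout: electronic energies in the gas phase, with barriers from the separated molecules.

-0.9 kcal/mol: by so much this step's barrier moves from M06-2X/def2-TZVP, 20.5 kcal/mol, to ωB97M-V/def2-TZVP, 19.6 kcal/mol.

The 163 steps of its class computed alike show -0.5 kcal/mol in the median for that change, eight of ten between -1.0 kcal/mol and -0.1 kcal/mol: this step lies inside that span.

Between M06-2X/def2-TZVP and ωB97M-V/def2-TZVP the class's median move is small, -0.5 kcal/mol: on a next step of this class computed alike it is the allowance that counts: 0.5 kcal/mol around the barrier at M06-2X/def2-TZVP with the median added, as in eight of ten or more of these steps.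

For this step too the sum came within the allowance: 20.0 kcal/mol, 0.4 kcal/mol from its barrier at ωB97M-V/def2-TZVP; taken as it is, the barrier at M06-2X/def2-TZVP misses that at ωB97M-V/def2-TZVP by 0.9 kcal/mol; this step is one of the 163 steps counted.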